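What sits on the reacting atoms? In the alkyne `[CH:1]#[C:2]c1ccc(OC)cc1`, C2 carries a benzene ring with a methoxy group at the para position, and C1, the other end of the triple bond, carries one hydrogen. In the sulfenic acid `C[S:7][OH:9]`, S7 carries a methyl group and O9, and O9 carries H9. The step as drawn is `COc1ccc([C:2]#[CH:1])cc1.C[S:7][OH:9]>>COc1ccc(/[CH:2]=[CH:1]/[S@:7](C)=[O:9])cc1`.

The step drawn here, read from left to right, is a syn addition of a sulfenic acid to an alkyne over five centres, giving the vinyl sulfoxide.

Which bonds are new, and which are gone? The product `COc1ccc(/[CH:2]=[CH:1]/[S@:7](C)=[O:9])cc1` has two new bonds: C1-S7 forms, joining the alkyne's end carbon to sulfur, and C2-H9 forms at the carbon that bears the ring. O9-H9 breaks, and H9 passes from O9 to C2.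

What becomes of the bonds that link atoms already joined? C2-C1, a triple bond in the alkyne, is drawn as a double bond in the product. The link between sulfur and oxygen, single in the acid, is drawn double in the sulfoxide, where the oxygen bears no hydrogen.

What sits on the new double bond? C2 holds the ring and the former H9, and C1 holds S7 and its one hydrogen. As drawn, the ring and S7 stand on opposite sides of C2-C1, with H9 and S7 on the same side. S7 carries three groups, the methyl group, O9 and C1, and is drawn with a defined configuration.

The two levels differ in how the energy is computed, not in the structures: the geometries are those of B3LYP-D3(BJ)/def2-SVP; by reaction energy is meant the difference between the separate, relaxed molecules of the two sides; electronic energies in the gas phase are used throughout.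

This step's reaction energy reads -28.5 kcal/mol at M06-2X/def2-TZVP and -31.2 kcal/mol at ωB97M-V/def2-TZVP; the shift is -2.7 kcal/mol.

Over 289 counted steps of this class, the median shift is -2.9 kcal/mol and eight of ten fall between -3.4 kcal/mol and -2.6 kcal/mol; this step is among those counted and lies inside that span.

Given a further step of the class, the reaction energy at ωB97M-V/def2-TZVP is estimated as the one at M06-2X/def2-TZVP less 2.9 kcal/mol, with a margin of 0.5 kcal/mol, as far as that span reaches from the median; it is the shift's spread that the margin measures: how near either level comes to the true value is another matter.

Applied to this step, the rule turns -28.5 kcal/mol into -31.4 kcal/mol (less 2.9 kcal/mol); at ωB97M-V/def2-TZVP the calculation gives -31.2 kcal/mol, a gap of 0.2 kcal/mol, inside the margin.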